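Each reacting molecule carries one halogen and one hydrogen on its terminal carbon, and no other group. In fluoroketene, `O=[C:6]=[CH:9]F`, fluorine and hydrogen sit on C9, which is doubly bonded to C6; C6 is also doubly bonded to oxygen, so it holds two double bonds and bears no substituent of its own. Bromoketene, `O=[C:1]=[CH:8]Br`, has the same skeleton with another halogen: bromine and hydrogen sit on C8, C8 is doubly bonded to C1, and C1 is doubly bonded to oxygen. The four reacting atoms are therefore two central carbons, C6 and C1, each next to an oxygen, and two halogen-bearing carbons, C9 and C8. The central carbon of each molecule meets the halogen-bearing carbon of the other: C9-C1 forms and C6-C8 forms, while C9-C6 drops to a single bond and C8-C1 drops to a single bond. The product contains every atom of both molecules. This product, `O=[C:1]1[C@H:9](F)[C:6](=O)[C@@H:8]1Br`, is a four-membered carbocycle with two ketone groups. Going round the ring, the atoms run C6, C9, C1, C8, so carbonyl carbons and halogen-bearing carbons alternate. Fluorine remains on C9 with its hydrogen, and C9 is now flanked by the carbonyl carbons C6 and C1. Bromine remains on C8 with its hydrogen, and C8 is flanked by the same two carbonyl carbons. C6 and C1 each keep their oxygen, now as a ketone group bonded to two ring carbons. The drawn product specifies the configuration at both C9 and C8. This reaction's class has a card, which rests on 40 reactions of our own computing; each is, as drawn, a [2+2] cycloaddition of two ketenes to a cyclobutane-1,3-dione, and has a path that joins its two ends; all of them pair two ketenes with at most one group each. A barrier counts from the separated molecules; all energies are electronic, at ωB97M-V/def2-TZVP//B3LYP-D3(BJ)/def2-SVP in the gas phase. Eight of ten barriers of the card lie between 8.6 kcal/mol and 20.6 kcal/mol; the median is 16.1 kcal/mol. How far such an estimate carries, the members show: left out in turn and given the median of the others, they are missed by 4.3 kcal/mol on the mean; for 25% of them the estimate lies within two kcal/mol. Left out in its turn, this reaction is given 16.5 kcal/mol. Calculated, the barrier is 11.4 kcal/mol. Among the card's barriers this one lies inside the span that holds eight of ten. At 5.1 kcal/mol too high, the estimate's miss is larger than the card's mean error of 4.3 kcal/mol. At the saddle point, C9-C1 measures 1.70 Å to 1.91 Å in eight of ten of the card's reactions, 1.75 Å by the card's estimate and 1.93 Å in the calculation; C6-C8 measures 2.57 Å to 2.84 Å in eight of ten of the card's reactions, 2.70 Å by the card's estimate and 2.87 Å in the calculation. As judged by how far its bonds have changed, the saddle point is early.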